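`C/[N+:9]([O-:6])=[CH:3]/c1ccc(Cl)cc1.C1[CH:8]=[CH:5]1>>C[N:9]1[O:6][C@H:5]2C[C@H:8]2[C@H:3]1c1ccc(Cl)cc1`

`C/[CH:3]=[N+:9](/C)[O-:6].C1[CH:8]=[CH:5]1>>C[C@H:3]1[N:9](C)[O:6][C@H:5]2C[C@@H:8]12`

The two reactions drawn here belong to one class: read from left to right, each is a 1,3-dipolar cycloaddition of a nitrone to an alkene.

The 4-chlorophenyl member and the methyl member share their alkene, cyclopropene: a three-membered ring in which C8 and C5 are joined by a double bond and a methylene group bridges them. The two members also share the core of the nitrone, the atoms C3, N9 and O6, with a double bond between C3 and N9, a formal positive charge on N9, a formal negative charge on O6 and a methyl group on N9. Two bonds form in each reaction: C3-C8 joins one end of the dipole to the alkene, and O6-C5 joins the other end. C3-N9 drops to a single bond, C8-C5 drops to a single bond, and the formal charges on N9 and O6 disappear. The one group that differs stands on C3, an atom of the new C3-C8 bond: the 4-chlorophenyl member carries there a benzene ring with chlorine at the position opposite C3, and the methyl member carries a methyl group. Each product is bicyclic: a five-membered ring of N9, O6, C5, C8 and C3 shares C5-C8 with the three-membered ring of the former alkene, and N9 keeps its methyl group.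

A gap is called only where it is larger than 1.0 kcal/mol; electronic energy and the gas phase apply to every barrier here; either member's barrier starts from the separated molecules; one set of geometries, from B3LYP-D3(BJ)/def2-SVP, serves both levels. The 4-chlorophenyl member's barrier stands at 13.0 kcal/mol and the methyl member's at 11.2 kcal/mol at B3LYP/def2-SVP: the methyl member has the lower barrier, by 1.8 kcal/mol. The barriers at B3LYP-D3(BJ)/def2-SVP are 4.3 kcal/mol for the 4-chlorophenyl member and 4.3 kcal/mol for the methyl member, alike to the tenth and so too close to call. From B3LYP/def2-SVP to B3LYP-D3(BJ)/def2-SVP the 4-chlorophenyl member's barrier moves by -8.7 kcal/mol and the methyl member's by -6.9 kcal/mol; the gap, the methyl member's barrier less the 4-chlorophenyl member's, goes from -1.8 kcal/mol to 0.0 kcal/mol: a move of 1.8 kcal/mol. Over 161 counted pairs, made of 208 reactions of this class, a single barrier moves by a median of 8.5 kcal/mol, the gap of a pair by a median of 0.6 kcal/mol, signs left aside; eight of ten gaps stay within 1.1 kcal/mol; of the 95 pairs whose gap is called at B3LYP/def2-SVP, the order at B3LYP-D3(BJ)/def2-SVP is the same in 84, the reverse in none and too close to call in 11; the count takes in this pair too. With a further pair of the class in view, the gap at B3LYP-D3(BJ)/def2-SVP is estimated as the gap at B3LYP/def2-SVP, plus or minus 1.1 kcal/mol in eight cases of ten; a barrier by itself moves by 8.5 kcal/mol in the median, at least twice as far as a gap (0.6 kcal/mol); what is counted is what the change of level does to a pair's gap, not the error of either level. Here the gap moves by 1.8 kcal/mol, which is beyond the allowance of 1.1 kcal/mol; the order of the two is called at B3LYP/def2-SVP and too close to call at B3LYP-D3(BJ)/def2-SVP.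

How often such an estimate holds was counted on some computed cases of the class; for further cases it may hold less often.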